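`C=C([CH:4]=[CH2:11])[C:2](N)([OH:5])[OH:1]>>C=C([CH:4]([OH:5])[CH3:11])[C:2](N)=[O:1]` is the first reaction. Two bonds form in it, C11-H1 and C4-O5, and two break, O1-H1 and C2-O5. `C[N:6](C/[C:7](N)=[CH:13]/O)[CH:3]=O>>C[N:6]1C[C@@:7]1(N)[C@H:13](O)[CH:3]=O` is the second reaction. Two bonds form in it as well, C3-C13 and N6-C7, and one breaks, N6-C3.

Take the left side of the first reaction. The molecule is a diene: a chain of four carbons with a double bond at each end. One of the two double bonds joins C4 to C11. C11 is a methylene end, and C4 carries one hydrogen. The other double bond has an unlabelled methylene end and an unlabelled inner carbon, and that inner carbon is joined to both C4 and C2. C2 bears no hydrogen at all. It carries an amino group and two hydroxyl groups, one through O1 and one through O5. The hydrogen on O1 is H1.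

Now the changes in that molecule. O5 leaves C2 and ends on C4, taking its own hydrogen with it. H1 leaves O1 and ends on C11. C4-C11 drops to a single bond, and C2-O1 rises to a double bond. Walking round these bonds runs from C2 to O1, to H1, to C11, to C4, to O5 and back to C2. At the transition state the reacting atoms form a ring of six atoms. On the right side C11 has become a methyl group, and C4 carries that methyl group, the hydroxyl group of O5 and one hydrogen. C2 now carries the amino group and the carbonyl oxygen O1, so the molecule ends as a primary amide. The other double bond of the diene stands unchanged in the drawing, with the unlabelled methylene end still in place. Gone are the diene and the two hydroxyl groups on one carbon; new are an amide, a methyl group and an alcohol carbon.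

Turn to the left side of the second reaction. The molecule is built round N6, a nitrogen with three groups on it: a methyl group, a formyl group with C3 as its carbon, and a methylene group. With the formyl group, N6 makes an amide. The methylene group is joined to C7, which carries an amino group and a double bond to C13. C13 bears one hydrogen and a hydroxyl group. That double bond has a nitrogen on one of its carbons and an oxygen on the other.

Here the group that moves is the formyl group. C3 leaves N6, with its oxygen and its hydrogen, and ends on C13. N6 then binds C7, and C7-C13 drops to a single bond. The walk round these bonds runs from N6 to C3, to C13, to C7 and back to N6. At the transition state the reacting atoms form a ring of four atoms. On the right side N6, C7 and the methylene carbon close a three-membered ring, an aziridine that still has the methyl group on N6. C7 carries the amino group and is joined to C13, which carries the hydroxyl group, one hydrogen and C3. C3 is now an aldehyde carbon. The product is drawn with a fixed configuration at C7 and at C13, both of them carbons of a double bond on the left. Every hydrogen stays on the atom that holds it on the left side. Gone are the amide and the double bond between two carbons; new are the ring, an aldehyde and two stereocentres.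

Now the two drawings next to each other. Each reaction takes one open-chain molecule, and each has five carbons on both sides. Each reactant carries an amino group on a carbon that takes part in the change, and each product has one carbonyl group and one hydroxyl group. In each, a double bond between two carbons drops to a single bond. Among the differences are what moves and what is left. The first reaction moves a hydroxyl group and a hydrogen between atoms of an open chain, and its product is open as well. The second reaction moves a formyl group, and its product holds a ring. A carbonyl group appears in the first reaction where the reactant had none; in the second reaction a carbonyl group is there on both sides.

In the first reaction a hydrogen is among the atoms whose bonds form or break, in the second reaction none is; both start from one molecule and end as one; the two are paired because their electronic barriers lie within 5.0 kcal/mol, their heavy atoms within three, they share no molecule and are not of one class.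

Each barrier is counted from the minimum at the reactant end of the path; all stand at ωB97M-V/def2-TZVP on geometries from B3LYP-D3(BJ)/def2-SVP in the gas phase. A frequency calculation at B3LYP-D3(BJ)/def2-SVP gives the zero-point and thermal terms; the temperature is 298.15 K.

For the first reaction, in kcal/mol: 59.6 in electronic energy, 56.1 with zero-point energy, 55.5 as an enthalpy, 57.2 as a free energy (harmonic, 1 atm), 56.8 as a free energy (low modes after Grimme, 1 M).

For the second reaction, in kcal/mol: 57.7 in electronic energy, 56.4 with zero-point energy, 55.3 as an enthalpy, 58.9 as a free energy (harmonic, 1 atm), 58.0 as a free energy (low modes after Grimme, 1 M).

Moving the standard state from 1 atm to 1 M leaves both free-energy barriers as they are: in each reaction one species goes in and one saddle point comes out. The low modes' treatment after Grimme moves the first reaction's barrier by about -0.3 and the second's by about -0.9 kcal/mol in the last step, apart from the standard state.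

In electronic energy the first reaction's barrier is the higher by 1.9 kcal/mol; in free energy (low modes after Grimme, 1 M) the second reaction's is, by 1.2 kcal/mol: the order has turned round. Zero-point energy gives -2.2, the step to enthalpy +0.5, the step to free energy -1.9 and the last step +0.5 kcal/mol to the first reaction's barrier less the second's: in sum -3.1 kcal/mol, from +1.9 kcal/mol in electronic energy to -1.2 kcal/mol in free energy (low modes after Grimme, 1 M); a plus raises the first reaction's barrier against the second's. The largest of the four parts is that of zero-point energy; in 74 of every 100 pairs of this kind (a hydrogen at the changing bonds in one reaction alone; both from one molecule to one) drawn as this one is, computed alike, in which one step leads at all, the same step leads. With zero-point energy the first reaction's barrier changes by -3.5 and the second reaction's by -1.3 kcal/mol: the lower step, by 2.2 kcal/mol, is the first reaction's.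

O1-H1 is the hydroxyl bond on one of the two oxygens that C2 carries in the drawn reactant. Above 2,500 cm-1 the first reaction has nine modes in the reactant and eight at the saddle point, the second ten and ten; in both the first count equals the number of bonds to hydrogen atoms; O1-H1, the one bond to hydrogen that breaks in the first reaction, stands beside one such mode that is missing at its saddle point; the second reaction has no bond to hydrogen that breaks and keeps every such mode.

Bonds to hydrogen stand on carbon, nitrogen and oxygen in both drawings, and the modes above 2,500 cm-1 move the first reaction's barrier by -5.5 and the second's by -1.0 kcal/mol: the first reaction's part is the lower by 4.5 kcal/mol; all other modes together move the first's by +2.0 and the second's by -0.3 kcal/mol.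

The drawings of this pair put a hydrogen on the move from oxygen to carbon in the first reaction alone, and the zero-point step is the lower where a hydrogen is among the atoms whose bonds form or break, as in 79 of 100 pairs of this kind; here every pair of the kind is counted, whichever step leads, and only the two zero-point steps are compared. The modes above 2,500 cm-1 are the stretches of the bonds to hydrogen; in the first reaction the hydrogen whose bond breaks has no such stretch at the saddle point, and that stretch's zero-point energy comes off the barrier; all other modes together take back 2.3 kcal/mol of the 4.5 kcal/mol that the modes above 2,500 cm-1 put between the two zero-point steps.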